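The 2-chlorophenyl member: `O=[C:9]1[CH2:5][C@@H:7](c2ccccc2Cl)[O:6]1>>O=[C:9]=[CH2:5].Clc1ccccc1[CH:7]=[O:6]`. The propyl member: `CCC[C@H:7]1[CH2:5][C:9](=O)[O:6]1>>CCC[CH:7]=[O:6].O=[C:9]=[CH2:5]`. Each of the two reactions drawn here, read from left to right, is a [2+2] cycloreversion of a beta-lactone to a ketene and a carbonyl compound.

What stays the same in both reactions is the core of the starting material: a four-membered lactone ring of three carbons and one oxygen. Walk round that ring and you meet the carbonyl carbon C9, the methylene carbon C5, the carbon C7 with its one hydrogen, and the ring oxygen O6, which is bonded back to C9. The bond changes are shared by the two members as well. C5-C7 breaks and O6-C9 breaks, and the ring comes apart into two fragments. C5-C9 rises to a double bond, and C7-O6 rises to a double bond. The one group that is changed stands on C7, directly on an atom that loses a bond. In the 2-chlorophenyl member it is a benzene ring with chlorine on the carbon next to the one attached to C7; in the propyl member it is an unbranched chain of three carbons. C5 and C9, with the carbonyl oxygen on C9, come off as ketene in both members. C7 and O6 come off as an aldehyde: the one bearing the 2-chlorophenyl group in the 2-chlorophenyl member, butanal in the propyl member.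

The numbers compared are barriers at B3LYP-D3(BJ)/def2-SVP in the gas phase; which barrier is the lower is said only for gaps over 1.0 kcal/mol; both kinds of energy are asked on one set of geometries, optimised at B3LYP-D3(BJ)/def2-SVP, with the harmonic frequencies from there; either member's barrier starts from the reactant at its lowest located minimum; to get the zero-point-corrected energy, the harmonic vibrations' zero-point energy is added to the electronic energy. In electronic energy one finds a barrier of 48.0 kcal/mol for the 2-chlorophenyl member and of 54.1 kcal/mol for the propyl member, a gap of 6.1 kcal/mol with the 2-chlorophenyl member as the lower. In the zero-point-corrected energy the calculation gives 45.2 kcal/mol for the 2-chlorophenyl member and 50.8 kcal/mol for the propyl member; between the two lies a gap of 5.6 kcal/mol, the 2-chlorophenyl member being the lower. The 2-chlorophenyl member's barrier moves by -2.8 kcal/mol from electronic energy to the zero-point-corrected energy, the propyl member's by -3.3 kcal/mol: the gap (the propyl member's barrier less the 2-chlorophenyl member's) goes from +6.1 kcal/mol to +5.6 kcal/mol and so moves by 0.5 kcal/mol. Over 170 counted pairs, made of 138 reactions of this class, a gap moves by 0.2 kcal/mol in the median where a barrier moves by 3.0 kcal/mol (sizes alone), and by 0.5 kcal/mol or less in eight pairs of ten; of the 129 pairs whose gap is called in electronic energy, the order is kept in the zero-point-corrected energy by 124, turned round by none and too close to call for 5; this pair is one of those counted. As for a further pair of this class, the estimate of the gap in the zero-point-corrected energy is the gap in electronic energy, to within 0.5 kcal/mol in eight cases of ten; a single barrier is another matter: its median move, 3.0 kcal/mol, is at least twice the gap's, 0.2 kcal/mol; none of these numbers says how accurate the harmonic treatment is. For this pair the gap's move is 0.5 kcal/mol: within the 0.5 kcal/mol of eight in ten; the 2-chlorophenyl member has the lower barrier in electronic energy and in the zero-point-corrected energy alike: the order holds.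

How often such an estimate holds was counted on some computed cases of the class; for further cases it may hold less often.

With the geometries unchanged, a better level, ωB97M-V/def2-TZVP, gives electronic barriers of 55.4 kcal/mol for the 2-chlorophenyl member and 57.8 kcal/mol for the propyl member.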